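`COC(=O)[C:8]1=[CH:9][C@@H:2]2C[C@](C)(CO)[C@H:7]1[O:5][C:6]2=O`

As drawn, a methyl ester group sits on C8, C8 is bonded to C7, and the ring carbon next to C7 carries a methyl group and a hydroxymethyl group: `COC(=O)[C:8]1=[CH:9][C@@H:2]2C[C@](C)(CO)[C@H:7]1[O:5][C:6]2=O>>COC(=O)[C:8]1=[CH:7][C@@](C)(CO)C[CH:2]=[CH:9]1.O=[C:6]=[O:5]`. As drawn, from left to right, this step is a retro-Diels-Alder loss of carbon dioxide from the bicyclic adduct of a 2-pyrone and an alkene.

On the left stands one molecule, a bicyclic lactone. Its carbocycle has six members: C8, C9, C2, a methylene carbon, the carbon with the methyl and hydroxymethyl groups, and C7. C8 and C9 share the double bond of this ring. A bridge of two atoms spans C2 and C7: O5 is bonded to C7, C6 is bonded to C2, and O5 and C6 are bonded to each other. C6 is the lactone carbonyl carbon, with a further oxygen doubly bonded to it. C2, C7 and C9 each carry one hydrogen, and the methylene carbon is the remaining neighbour of C2.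

On the right stand two molecules. One is a cyclohexadiene whose ring holds C8, C9, C2 and C7; the other is carbon dioxide, made up of C6, O5 and the carbonyl oxygen. Two bonds break: C2-C6 is lost, and C7-O5 is lost. The drawing shows no new connection between atoms that were apart on the left. C2-C9 rises to a double bond, C8-C7 rises to a double bond, and O5-C6 rises to a double bond, while C9-C8 drops to a single bond. C8, with its ester group, is an inner carbon of the diene. C2 and C7 are stereocentres in the reactant and doubly bonded ring carbons in the diene.

Electronic energies in the gas phase are used throughout; one set of geometries, optimised at B3LYP-D3(BJ)/def2-SVP, serves both levels; reaction energies are differences between the separate, relaxed molecules of the two sides. From M06-2X/def2-TZVP to ωB97M-V/def2-TZVP this step's reaction energy goes from -3.8 kcal/mol to -1.9 kcal/mol; the shift is +1.9 kcal/mol. Among the 384 steps counted for this class, the shift has its median at +1.8 kcal/mol; +1.4 kcal/mol to +2.4 kcal/mol holds eight of ten; among those counted, this step lies inside that span. On a further step of the class, add 1.8 kcal/mol to the value at M06-2X/def2-TZVP, and the result estimates its reaction energy at ωB97M-V/def2-TZVP, allowing 0.6 kcal/mol, as far as that span reaches from the median; what the margin covers is the shift's spread among the counted steps, not the error of either level. On this step: -3.8 kcal/mol plus 1.8 kcal/mol gives -2.0 kcal/mol; the calculation at ωB97M-V/def2-TZVP has -1.9 kcal/mol; the difference, 0.1 kcal/mol, is inside the margin.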